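On the left of `Brc1ccc([C@@H:2]2[CH2:3][CH:5]=[N:9]2)cc1>>Brc1ccc(/[CH:2]=[N:9]\[CH:5]=[CH2:3])cc1`, a bromophenyl group and one hydrogen stand on C2. C3 is a methylene carbon bonded to C2 and C5, C5 carries one hydrogen and a double bond to N9, and N9 is bonded to C2. The reactant is a four-membered ring of three carbons and one nitrogen, with the bromophenyl group as its sole substituent. On the right the ring is gone, and a chain runs from the bromophenyl group through C2, N9 and C5 to the methylene end at C3. Reading the two sides against each other, C3-C2 breaks. C3-C5 rises to a double bond, N9-C2 rises to a double bond, and C5-N9 drops to a single bond. All of these changes lie on bonds of the ring, and the bromophenyl group stays on C2.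

The step drawn here, read from left to right, is a four-electron ring opening of a 1-azetine.

How high is the barrier of this step? From which point is it counted, and what number does each level of theory assign to the same saddle point? Where, in energy, does the step end?

Throughout this discussion, energies are given in electronic energy at ωB97M-V/def2-TZVP//B3LYP-D3(BJ)/def2-SVP in the gas phase, unless something else is named, and a barrier is counted from the reactant at its lowest located minimum. The ring opening has a 39.2 kcal/mol barrier in electronic energy above the reactant at its lowest located minimum at ωB97M-V/def2-TZVP//B3LYP-D3(BJ)/def2-SVP in the gas phase.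

The saddle point is one structure, whereas a barrier is a difference between two points, and the number quoted depends on the point chosen as its zero. One molecule stands on the left of the step, so the question of separated partners falls away. The path itself offers a count of its own, and for it the calculation has a 39.2 kcal/mol barrier in electronic energy above the minimum at the reactant end of the path at ωB97M-V/def2-TZVP//B3LYP-D3(BJ)/def2-SVP in the gas phase.

The next variable is the level of theory, with the geometries held fixed. On the geometries optimised at B3LYP-D3(BJ)/def2-SVP, the saddle point's and those of the minima on both sides, the barrier in electronic energy above the reactant at its lowest located minimum in the gas phase comes to 34.5 kcal/mol at B3LYP-D3(BJ)/def2-SVP, 35.6 kcal/mol at B3LYP/6-31G(d), 36.9 kcal/mol at PBE0-D3(BJ)/def2-TZVP and 39.2 kcal/mol at ωB97M-V/def2-TZVP. The geometry's own level serves as the reference for the shifts. Set against B3LYP-D3(BJ)/def2-SVP, B3LYP/6-31G(d)//B3LYP-D3(BJ)/def2-SVP raises the barrier, counted from the reactant at its lowest located minimum, by 1.1 kcal/mol, both in electronic energy in the gas phase. Set against B3LYP-D3(BJ)/def2-SVP, PBE0-D3(BJ)/def2-TZVP//B3LYP-D3(BJ)/def2-SVP raises the barrier, counted from the reactant at its lowest located minimum, by 2.4 kcal/mol, both in electronic energy in the gas phase.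

The path ends at the open chain `C=C/N=C\c1ccc(Br)cc1`. The step has a -1.5 kcal/mol reaction energy in electronic energy between the minima at the two ends of the path at ωB97M-V/def2-TZVP//B3LYP-D3(BJ)/def2-SVP in the gas phase. It also has a -7.5 kcal/mol reaction energy in electronic energy between the minima at the two ends of the path at B3LYP-D3(BJ)/def2-SVP in the gas phase.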